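`C/[N:5]=[CH:7]/[CH:3]=[CH:9]\[O:2][C:4](=O)c1ccc([N+](=O)[O-])cc1>>C[N:5](/[CH:7]=[CH:3]\[CH:9]=[O:2])[C:4](=O)c1ccc([N+](=O)[O-])cc1`

`C[Si](C)(C)C[C:4](=O)[O:2]/[CH:9]=[CH:3]\[CH:7]=[N:5]\C>>C[Si](C)(C)C[C:4](=O)[N:5](C)/[CH:7]=[CH:3]\[CH:9]=[O:2]`

Each of the two reactions drawn here, read from left to right, is a 1,5-shift of an acyl group from oxygen to nitrogen.

What stays the same in both reactions is the chain of five atoms N5, C7, C3, C9 and O2, with a methyl group on N5 and the carbonyl carbon C4 on O2. Each reactant is an imine at one end of that chain, with N5 double-bonded to C7, and an enol ester at the other, with C3 double-bonded to C9 and O2 joining C9 to C4. In both the 4-nitrophenyl member and the (trimethylsilyl)methyl member, N5-C4 forms and O2-C4 breaks. The chain changes its bonds as well: N5-C7 drops to a single bond, C7-C3 rises to a double bond, C3-C9 drops to a single bond, and C9-O2 rises to a double bond. The one group that differs sits directly on C4, the atom that gains one bond and loses another. In the 4-nitrophenyl member, C4 carries a benzene ring with a nitro group para to the point of attachment. In the (trimethylsilyl)methyl member, C4 carries a methylene group bonded to a silicon atom that bears three methyl groups. Each product is an amide and an aldehyde in one molecule: N5 carries the methyl group, C4 with its carbonyl oxygen, and C7, while C9 is the aldehyde carbon with O2 as its oxygen.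

For either member a barrier is the height above the reactant at its lowest located minimum; each structure is the one optimised at B3LYP-D3(BJ)/def2-SVP, whatever the level of its energy; electronic energy and the gas phase hold for every barrier here; no lower barrier is named where the two lie within 1.0 kcal/mol. At B3LYP-D3(BJ)/def2-SVP one finds a barrier of 11.0 kcal/mol for the 4-nitrophenyl member and of 13.7 kcal/mol for the (trimethylsilyl)methyl member; the 4-nitrophenyl member's is the lower by 2.7 kcal/mol. At ωB97M-V/def2-TZVP, the 4-nitrophenyl member has a barrier of 12.7 kcal/mol and the (trimethylsilyl)methyl member one of 16.7 kcal/mol: the 4-nitrophenyl member has the lower one, by 4.0 kcal/mol. Going from B3LYP-D3(BJ)/def2-SVP to ωB97M-V/def2-TZVP, the barrier of the 4-nitrophenyl member moves by +1.7 kcal/mol, that of the (trimethylsilyl)methyl member by +3.0 kcal/mol; the (trimethylsilyl)methyl member's barrier less the 4-nitrophenyl member's makes a gap of +2.7 kcal/mol before the change and of +4.0 kcal/mol after, a move of 1.3 kcal/mol. Taking the counted pairs of the class together, 171 pairs of 150 reactions, a barrier's move has a median size of 2.8 kcal/mol, a gap's move one of 0.5 kcal/mol, and eight of ten gaps move by no more than 1.2 kcal/mol; the order that is called at B3LYP-D3(BJ)/def2-SVP, in 104 pairs, stands at ωB97M-V/def2-TZVP in 94, is turned round in none and is too close to call in 10; this pair is among those counted. With a further pair of the class in view, what the gap is at B3LYP-D3(BJ)/def2-SVP serves as the estimate at ωB97M-V/def2-TZVP, and 1.2 kcal/mol is what eight of ten keep within; the barriers themselves move at least twice as far: 2.8 kcal/mol in the median against 0.5 kcal/mol; these numbers leave aside how near either level comes to the truth. Here the gap moves by 1.3 kcal/mol and so lies beyond the 1.2 kcal/mol that eight of ten keep; and the order stands: the lower barrier is the 4-nitrophenyl member's at B3LYP-D3(BJ)/def2-SVP and at ωB97M-V/def2-TZVP.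

How often such an estimate holds was counted on some computed cases of the class; for further cases it may hold less often.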